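How far along its path does the saddle point lie in `CC(=O)[N-:8]/[N+:6](C)=[N:9]/C.C[CH:2]=[CH2:7]>>CC(=O)[N:8]1[N:6](C)[N:9](C)[CH2:7][C@H:2]1C`, and where does that stand among reactions of its class?

Two bonds have to be made, N9-C7 and N8-C2. Two others have to give up a double bond: N9-N6 drops to a single bond, and C7-C2 drops to a single bond. As drawn, from left to right, this step is a 1,3-dipolar cycloaddition of an azimine to an alkene. No atom leaves: every heavy atom of the two reactants ends up in the product.

Let us take the reactants one at a time. The azimine `CC(=O)[N-:8]/[N+:6](C)=[N:9]/C` is a chain of three nitrogens. At one end stands N8, which carries the formal negative charge and an acetyl group. In the middle stands N6, which carries the formal positive charge and a methyl group. At the other end stands N9, double-bonded to N6 and bearing a methyl group of its own. So all three nitrogens bear a substituent, and the two outer ones, N8 and N9, are the ones that gain a new bond.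

Propene `C[CH:2]=[CH2:7]` offers two alkene carbons that differ as drawn. C7 is the methylene end, with two hydrogens and no other group. C2 has one hydrogen and bears the methyl group.

Now pair them up. N9, with its methyl group, bonds to the methylene end C7. N8, with its acetyl group, bonds to C2, the carbon that bears the methyl group.

The product `CC(=O)[N:8]1[C@H:2](C)[CH2:7][N:9](C)[N:6]1C` has a saturated five-membered ring of three nitrogens and two carbons. Walking round it, one passes N8, N6, N9, C7 and C2, and then returns to N8. No formal charge remains in the drawn product. The acetyl group stays on N8 with its carbon-oxygen double bond as drawn. N6 and N9 keep their methyl groups, C2 keeps its methyl group and its hydrogen and is drawn with a defined configuration, and C7 keeps its two hydrogens.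

Both new bonds, N9-C7 and N8-C2, form in the same step, whose saddle point has the exo shape. The path through it joins the two reactants at one end and the ring at the other.

How far a bond has come means the share that it has made of its change in Wiberg bond order between the path's two ends; energies are electronic, at B3LYP-D3(BJ)/def2-SVP, in the gas phase, counted from the complex of the two partners. The step has a barrier of 14.3 kcal/mol and a reaction energy of -30.0 kcal/mol. The saddle point in numbers: N9-C7 2.07 Å (bond order 0.41) and N8-C2 2.18 Å (bond order 0.33). The 45 steps of its class, computed alike, have a median of 39% for how far the two forming bonds have come at the saddle point, and eight of ten lie between 35% and 41%; here it is 38% on the mean: this step lies inside that span. Cut in two at their median reaction energy, -26.9 kcal/mol, these steps part so: the more downhill half has its saddle points at a median of 38%, the other half at 40%: in this class the bonds have come less far at the saddle points of the more downhill steps; this step is of the more downhill half. Beside two other classes computed alike, from the most downhill on, each with its median reaction energy and the median of how far the bonds have come at its saddle points: 274 steps of the kind a retro-Diels-Alder loss of dinitrogen from a 3,6-dihydropyridazine to a diene: -31.5 kcal/mol, 38%; this step's own class, 45 steps: -26.9 kcal/mol, 39%; 210 steps of the kind a Diels-Alder reaction of an azine with an alkene: -7.0 kcal/mol, 42%. Eight of ten or more of the steps of this step's class keep within 4 points of its median; allow for as much on a next step of the class; less far the more downhill that next step is. At the more reliable ωB97M-V/def2-TZVP the median reaction energy for the Diels-Alder reaction of an azine with an alkene would be about -13 kcal/mol in place of -7.0 kcal/mol.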